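`C1CC1[N+:9](=[CH2:4])[O-:1].CCN(C)[C:3]#[N:5]`

C4-N5 and O1-C3 are the two bonds you have to make in this reaction: `C1CC1[N+:9](=[CH2:4])[O-:1].CCN(C)[C:3]#[N:5]>>CCN(C)[C:3]1=[N:5][CH2:4][N:9](C2CC2)[O:1]1`. As drawn, from left to right, this step is a 1,3-dipolar cycloaddition of a nitrone to a cyano group. What does each molecule bring to the step? Look at the nitrone. Its N9 carries a cyclopropyl ring and is joined to two reacting atoms: the methylene carbon C4 by a double bond, and O1 by a single bond. As drawn, N9 bears a formal positive charge and O1 a formal negative charge. Now look at the other molecule. Its cyano group supplies C3 and N5, joined by a triple bond, and C3 also carries an amine nitrogen with an ethyl group and a methyl group. Which bond has to break? None breaks outright, but the drawn order changes at two places: C4-N9 drops to a single bond, and N5-C3 drops to a double bond. What is new in the product? You now have a ring closed by C4-N5 and O1-C3, and the formal charges are gone. C3 bears O1, the amine nitrogen and a double bond to N5, while the methylene carbon C4 links N5 to N9.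

One level throughout, B3LYP-D3(BJ)/def2-SVP, geometries and harmonic frequencies included; 298.15 K, ideal gases at 1 atm each; in this class two molecules meet at the saddle point; each barrier is taken from the separated molecules. To the electronic barrier are added the changes in zero-point energy and thermal enthalpy and the entropy term, which is minus the temperature times the change in entropy. +14.1 kcal/mol: that is the correction of this step, whose barrier is 9.2 kcal/mol in electronic energy and 23.3 kcal/mol in free energy. By itself the entropy term is +13.0 kcal/mol: two molecules that moved freely are one unit at the saddle point, and that motion is now vibration. In the 57 steps counted for this class the median correction is +14.1 kcal/mol, four in five from +13.5 kcal/mol to +14.8 kcal/mol; this step's correction lies inside that range. Expect a further step's barrier in free energy to be its electronic barrier plus 14.1 kcal/mol, with a margin of 0.7 kcal/mol, as in at least four of five counted steps of the class. Here: 23.3 kcal/mol by the sum, 23.3 kcal/mol by the calculation: 0.0 kcal/mol apart, inside the margin.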